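`O=c1o[cH:3][c:9](C(F)(F)F)[cH:6][cH:2]1.O=[N+]([O-])c1ccc([C:4]#[CH:8])cc1`

One position varies in this ring-forming reaction: the group on C4 of the alkyne, where 4-nitrophenyl, methoxy, difluoromethyl, methylthio, oxazol-2-yl and 2-pyridyl are tried. For the 4-nitrophenyl member the reaction is drawn as `O=c1o[cH:3][c:9](C(F)(F)F)[cH:6][cH:2]1.O=[N+]([O-])c1ccc([C:4]#[CH:8])cc1>>O=C1O[C@H:3]2[C:9](C(F)(F)F)=[CH:6][C@@H:2]1[C:4](c1ccc([N+](=O)[O-])cc1)=[CH:8]2`. The partner common to all six members is `O=c1ccc(C(F)(F)F)co1`, a six-membered ring that holds one oxygen, a carbonyl group beside that oxygen and a trifluoromethyl group. The other partner is a terminal alkyne: `C#Cc1ccc([N+](=O)[O-])cc1` in this member, `C#COC` in the methoxy member and `C#CC(F)F` in the difluoromethyl member.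

In every member the new bonds are C2-C4 and C3-C8. C2 is the ring carbon beside the carbonyl carbon, and C3 is the ring carbon beside the ring oxygen. C9, which bears the trifluoromethyl group, stands beside C3, and C6 lies between C9 and C2. Within the ring, C6-C9 rises to a double bond, while C2-C6 and C9-C3 each drop to a single bond. C4-C8 is a triple bond in the alkyne and a double bond in the product. The product, `O=C1O[C@@H]2C=C(c3ccc([N+](=O)[O-])cc3)[C@H]1C=C2C(F)(F)F` for this member, holds a ring of six carbons bridged by the ester group.

What differs sits directly on C4, one of the two alkyne carbons, while C8 carries a hydrogen in every member. The atom attached to C4 sorts the groups into three sets. In methoxy and methylthio it is oxygen or sulfur, each bearing a methyl group. In 4-nitrophenyl, 2-pyridyl and oxazol-2-yl it is a ring carbon; the two rings 2-pyridyl and oxazol-2-yl have a nitrogen beside that carbon, and 4-nitrophenyl has its nitro group at the ring position opposite it. In difluoromethyl it is an open carbon bearing two fluorines and a hydrogen.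

How high is the barrier in each member? Which quantity moves from member to member along with it: a distance at the transition state, the progress of a bond, the reaction energy, or the charge on C4?

The level is ωB97M-V/def2-TZVP//B3LYP-D3(BJ)/def2-SVP in the gas phase and the energies are given in electronic energy, unless something else is named; a barrier is counted from the separated molecules. For a ring on C4 against oxygen on C4, the barrier in electronic energy above the separated molecules at ωB97M-V/def2-TZVP//B3LYP-D3(BJ)/def2-SVP in the gas phase for the methoxy member, 21.6 kcal/mol, is lower than that for the 4-nitrophenyl member, 22.8 kcal/mol. Between the open carbon and sulfur, the barrier in electronic energy above the separated molecules at ωB97M-V/def2-TZVP//B3LYP-D3(BJ)/def2-SVP in the gas phase for the difluoromethyl member, 20.5 kcal/mol, is lower than that for the methylthio member, 22.1 kcal/mol. For the two rings with nitrogen beside the attached carbon, the barrier in electronic energy above the separated molecules at ωB97M-V/def2-TZVP//B3LYP-D3(BJ)/def2-SVP in the gas phase for the oxazol-2-yl member, 20.8 kcal/mol, and that for the 2-pyridyl member, 21.0 kcal/mol, are about the same. The calculation finds a range of 2.3 kcal/mol between the lowest and the highest value of the barrier in electronic energy above the separated molecules at ωB97M-V/def2-TZVP//B3LYP-D3(BJ)/def2-SVP in the gas phase in the series.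

The distance to look at now is C2-C4, which joins the carbon bearing the varied group to the ring carbon beside the carbonyl carbon. In rising order of the length of C2-C4 at the transition state: the difluoromethyl member, 2.32 Å, and the oxazol-2-yl member, 2.34 Å, about the same; the 2-pyridyl member, 2.65 Å; the 4-nitrophenyl member, 2.70 Å; the methoxy member, 2.90 Å; the methylthio member, 3.13 Å. Does the C2-C4 distance at the transition state go along with the barrier?

Among the six members, in seven of the eight pairs that differ in both, the lower barrier in electronic energy above the separated molecules at ωB97M-V/def2-TZVP//B3LYP-D3(BJ)/def2-SVP in the gas phase goes with the shorter C2-C4 distance at the transition state, in the other one with the longer.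

The other new bond, C3-C8, joins the hydrogen-bearing alkyne carbon to the ring carbon beside the ring oxygen. In rising order of the length of C3-C8 at the transition state: the methylthio member, 1.86 Å, and the methoxy member, 1.89 Å, about the same; the 4-nitrophenyl member, 1.94 Å, and the 2-pyridyl member, 1.96 Å, about the same; the difluoromethyl member, 2.16 Å, and the oxazol-2-yl member, 2.16 Å, about the same. Does the C3-C8 distance at the transition state go along with the barrier?

Among the six members, in six of the seven pairs that differ in both, the lower barrier in electronic energy above the separated molecules at ωB97M-V/def2-TZVP//B3LYP-D3(BJ)/def2-SVP in the gas phase goes with the longer C3-C8 distance at the transition state, in the other one with the shorter; in one further pair the barrier differs though that distance does not.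

Charges are IAO charges and bond orders are Wiberg bond orders in the IAO basis, at B3LYP-D3(BJ)/def2-SVP. How far has each new bond come at the transition state? With oxygen on C4, C2-C4 has made 13% of its change in bond order at the transition state of the methoxy member, and C3-C8 has made 52% of its change in bond order. With sulfur on C4, C2-C4 has made 11% of its change in bond order at the transition state of the methylthio member, while C3-C8 has made 53% of its change in bond order. Among the rings, C2-C4 has made 18% of its change in bond order at the transition state of the 4-nitrophenyl member, and C3-C8 has made 48% of its change in bond order. C2-C4 has made 19% of its change in bond order at the transition state of the 2-pyridyl member, and C3-C8 has made 47% of its change in bond order. For the oxazole ring, C2-C4 has made 28% of its change in bond order at the transition state of the oxazol-2-yl member, and C3-C8 has made 36% of its change in bond order. With the open carbon on C4, C2-C4 has made 29% of its change in bond order at the transition state of the difluoromethyl member, and C3-C8 has made 36% of its change in bond order. As for the position on the path, the transition state is early in all six members.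

Now the reaction energies. With a ring on C4 the calculation gives a reaction energy for the 4-nitrophenyl member of -40.1 kcal/mol in electronic energy between the separate, relaxed molecules of the two sides at ωB97M-V/def2-TZVP//B3LYP-D3(BJ)/def2-SVP in the gas phase. Next comes a reaction energy for the 2-pyridyl member of -44.1 kcal/mol in electronic energy between the separate, relaxed molecules of the two sides at ωB97M-V/def2-TZVP//B3LYP-D3(BJ)/def2-SVP in the gas phase. Beside it stands a reaction energy for the oxazol-2-yl member of -46.0 kcal/mol in electronic energy between the separate, relaxed molecules of the two sides at ωB97M-V/def2-TZVP//B3LYP-D3(BJ)/def2-SVP in the gas phase. For the open carbon on C4 there is a reaction energy for the difluoromethyl member of -44.9 kcal/mol in electronic energy between the separate, relaxed molecules of the two sides at ωB97M-V/def2-TZVP//B3LYP-D3(BJ)/def2-SVP in the gas phase. With sulfur on C4 there is a reaction energy for the methylthio member of -43.3 kcal/mol in electronic energy between the separate, relaxed molecules of the two sides at ωB97M-V/def2-TZVP//B3LYP-D3(BJ)/def2-SVP in the gas phase. With oxygen on C4 there is a reaction energy for the methoxy member of -51.7 kcal/mol in electronic energy between the separate, relaxed molecules of the two sides at ωB97M-V/def2-TZVP//B3LYP-D3(BJ)/def2-SVP in the gas phase. Does the reaction energy go along with the barrier here?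

Among the six members, in six of the seven pairs that differ in both, the lower barrier in electronic energy above the separated molecules at ωB97M-V/def2-TZVP//B3LYP-D3(BJ)/def2-SVP in the gas phase goes with the lower reaction energy between the separate, relaxed molecules of the two sides, in the other one with the higher; in one further pair the barrier differs though the reaction energy does not.

The charge on C4 at the reactant end of the path remains. Oxygen and sulfur on C4 stand with a charge of 0.15 e on C4 at the reactant end of the path for the methoxy member and a charge of -0.21 e on C4 at the reactant end of the path for the methylthio member. The three rings come with a charge of -0.03 e on C4 at the reactant end of the path for the 4-nitrophenyl member, a charge of -0.03 e on C4 at the reactant end of the path for the 2-pyridyl member and a charge of -0.04 e on C4 at the reactant end of the path for the oxazol-2-yl member. The open carbon group has a charge of -0.06 e on C4 at the reactant end of the path for the difluoromethyl member. Across the series the barrier in electronic energy above the separated molecules at ωB97M-V/def2-TZVP//B3LYP-D3(BJ)/def2-SVP in the gas phase shows no usable straight-line relation with the charge on C4 at the reactant end of the path.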